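How high is the barrier in this step? Leave the figure for the moment and turn to the drawing, which gives you the whole event in one line: `[CuH:1]<-1(<-[CH2:4]=[CH:3]1[C@@H](CCC(=O)OC)NC(=O)[C@H]1CNCCC1)<-[C]1N(C=CN1c1c(cccc1C)C)c1c(cccc1C)C>>[Cu:1](<-[C]1N(c2c(C)cccc2C)C=CN1c1c(C)cccc1C)[CH2:4][CH2:3][C@H](NC([C@H]1CNCCC1)=O)CCC(=O)OC`. The step is the shift of a hydride from copper to the inner carbon of a bound alkene. Now read the start with me. Arrows mark atoms through which ligands lend electrons to the metal, and arrows from neighbouring carbons stand together for one side-on hold. What sits on the metal? The ligands of Cu1 at the start include a dixylyl imidazolylidene carbene. Cu1 also holds H1 directly, and it holds the alkene through C3 and C4. C4 is the terminal carbon of that alkene. C3 carries a stereogenic carbon, and this carbon bears an amide nitrogen and a chain ending in a methyl ester. The amide carbonyl sits on a piperidine ring, whose nitrogen carries a hydrogen. Which atoms move? In the drawing C3-H1 forms while Cu1-H1 and Cu1-C3 break. At the end, Cu1 holds C4 as an alkyl carbon, with the carbene still in place. Now for the questions the drawing leaves open. Which way does the addition run? Here H1 goes to C3 and Cu1 stays on C4. The direction of addition was set by the drawing and not found by the calculation, and the direction with Cu1 on C3 is not told here. Did the ester or the ring nitrogen get a turn? No other reactive group of the molecule was tried. Which spin state applies? The complex was taken as a singlet throughout. Now to the figures. Both geometries and energies come from OrbMol v2, a neural network potential; it was trained to reproduce ωB97M-V/def2-TZVPD, and a small network, taught at that level on copper hydride insertions that leave copper on the inner carbon and on like steps at other metals, but on none that leave copper on the end carbon, corrected both geometries and energies. Take the shape at each point in turn, beginning with the metal and its hydride. At the start Cu1-H1 is 1.57 Å, at the transition state 1.64 Å. Then look at the carbon held by the metal. Cu1-C3 is 2.05 Å at the start and 2.07 Å at the saddle. Now look at the alkene and the new bond. C3-C4 goes from 1.38 Å at the start to 1.44 Å at the saddle, and C3-H1 is 1.61 Å at the saddle point. Bond lengths at the end are left out, as too few were checked. The measure is gas-phase electronic energy, from the starting form. Your answer to the opening question is a 13.1 kcal/mol barrier. The barrier belongs to a single starting conformer. And the overall energy? The end lies 16.7 kcal/mol below the start. That leaves 29.8 kcal/mol for the reverse step. Zero-point energy is left out of the electronic energies, while a hydrogen moves in this step.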